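For the step `C/[N:1]=[N+:2](\C)[N-:9]c1ccc(F)cc1.FC(F)(F)[C:6]#[CH:5]>>C[N:1]1[N:2](C)[N:9](c2ccc(F)cc2)[C:6](C(F)(F)F)=[CH:5]1`, which bonds change between the labelled atoms, and how far does its barrier depend on the kind of calculation behind it? The step drawn here, read from left to right, is a 1,3-dipolar cycloaddition of an azimine to an alkyne. The chain of three nitrogen atoms in `C/[N:1]=[N+:2](\C)[N-:9]c1ccc(F)cc1` carries a substituent on each atom. N1 bears a methyl group and is joined by a double bond to N2. N2, the central atom, bears the second methyl group and the formal positive charge. N9 bears the formal negative charge and a phenyl ring with fluorine para to the nitrogen. In `[CH:5]#[C:6]C(F)(F)F` the triple bond C5-C6 has two different ends: C5 is the terminal carbon and bears one hydrogen, and C6 bears the trifluoromethyl group. The two ends of the nitrogen chain, N1 and N9, are the atoms that meet the alkyne, and each alkyne carbon takes one of them. N1 meets C5, the carbon with the hydrogen, and N9 meets C6, the carbon with the trifluoromethyl group. Two bonds form: N1-C5 and N9-C6. At the saddle point the reacting atoms N1, N2, N9, C6 and C5 make a ring of five atoms. Within the chain, N1-N2 drops to a single bond, and N2-N9 is drawn as a single bond on both sides of the arrow. In the alkyne, C5-C6 drops to a double bond. The product `C[N:1]1[CH:5]=[C:6](C(F)(F)F)[N:9](c2ccc(F)cc2)[N:2]1C` is a five-membered ring of three nitrogen atoms and two carbon atoms with no formal charges, and its new double bond joins C5, bearing the hydrogen, to C6, bearing the trifluoromethyl group. Geometries from B3LYP-D3(BJ)/def2-SVP; on them electronic energies in the gas phase, barriers from the separated molecules. 3.3 kcal/mol at B3LYP-D3(BJ)/def2-SVP, 8.4 kcal/mol at B3LYP-D3(BJ)/def2-TZVP: this step's barrier moves by +5.1 kcal/mol between the two. Of its class 255 steps are computed alike: for them that move has a median of +5.2 kcal/mol, and eight of ten lie between +3.7 kcal/mol and +6.3 kcal/mol: this step lies inside that span. In eight of ten or more of these steps the class's median, added to the barrier at B3LYP-D3(BJ)/def2-SVP, gave the barrier at B3LYP-D3(BJ)/def2-TZVP to within 1.5 kcal/mol: on a next step of the class computed alike allow for that much. This step's own sum, 8.5 kcal/mol, misses its barrier at B3LYP-D3(BJ)/def2-TZVP by 0.1 kcal/mol: within the allowance.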